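Let us put the step on the board and take our time with it: `C[C:7](=[CH2:5])[CH:4]=[O:9].c1coc([CH:6]=[CH2:3])c1>>C[C:7]1=[CH:4][O:9][CH2:3][C@@H:6](c2ccco2)[CH2:5]1`. The forecaster reasoned that the carbonyl at C4 should draw electron density out of the alkene between C5 and C7. It reasoned that the furan ring should push density into its vinyl group through the ring oxygen. As drawn, from left to right, this step is a hetero-Diels-Alder reaction of a heterodiene with an alkene. Partner A is `[CH2:5]=[C:7](C)[CH:4]=[O:9]`, which bears C4, C5, C7 and O9, and partner B is `[CH2:3]=[CH:6]c1ccco1`, which bears C3 and C6.

Before we touch a number, we read the drawing. C5-C6 forms and O9-C3 forms, and these two new bonds close a six-membered ring. In that ring C7-C4 rises to a double bond, while C5-C7, C4-O9 and C6-C3 each drop to a single bond. The methyl group stays on C7 and the furan ring stays on C6.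

Now back to the forecaster. It reasoned that an electron-poor partner A meeting an electron-rich partner B should ease the barrier. It argued that the methyl group on C7 should cost a little, and that the gas phase would give no polar help. The forecaster expected O9 to reach toward C3 first. It reasoned that the furan ring on C6 should carry the cationic character left behind. The forecaster pictured negative charge spread over C5, C4 and O9. It expected O9-C3 to be the more advanced bond and C5-C6 to stay long at the transition state. The forecaster concluded that the transition state should be early, with both new bonds stretched well past their product lengths.

We turn to the calculation and begin with geometry, keeping both ends of each forming bond in view. Take the new carbon-carbon bond. On the board we write C5-C6 at 1.54 Å at the product end of the path, and the optimised structure has C5-C6 at 2.12 Å at the transition state. The forecast of 2.55 Å for C5-C6 turned out 0.43 Å too long.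

The new carbon-oxygen bond comes next. Here we note O9-C3 at 1.42 Å at the product end of the path, and the computed geometry shows O9-C3 at 1.99 Å at the transition state. The forecast of 2.05 Å for O9-C3 turned out 0.06 Å too long, which counts as a hit.

Lengths alone give us only part of the saddle point, and we want to see how far the bonding has come. By bond order is meant the Wiberg bond order in the IAO basis, by charge the IAO charge, at B3LYP-D3(BJ)/def2-SVP. For the two forming bonds we read a bond order of 0.42 for C5-C6 at the transition state and a bond order of 0.40 for O9-C3. Along the old framework of partner A we read a bond order of 1.40 for C5-C7, a bond order of 1.37 for C7-C4 and a bond order of 1.46 for C4-O9. The vinyl group of partner B shows a bond order of 1.39 for C6-C3. The two forming bonds have made 43% of their change in bond order on average. The blind forecast that the transition state would be early does not hold: the transition state is central. The path runs in one stage, and along the path C5-C6 and O9-C3 change together.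

Now we leave the bonds and ask which way charge moves between the two molecules. Partner B has given up 0.12 e of charge at the transition state, and partner A has taken up 0.12 e of charge at the transition state. At the terminal vinyl carbon we set -0.30 e on C3 at the reactant end of the path beside -0.14 e on C3 at the transition state.

That brings us to energies. Energies are given in electronic energy at ωB97M-V/def2-TZVP//B3LYP-D3(BJ)/def2-SVP in the gas phase and a barrier is counted from the separated molecules, unless something else is named. The path computed for this step runs through the exo saddle point. We begin with the frontier orbitals and write two levels on the board: the HOMO of partner B at -5.8 eV at B3LYP-D3(BJ)/def2-SVP and the LUMO of partner A at -1.9 eV at B3LYP-D3(BJ)/def2-SVP. The gap from the HOMO of partner B to the LUMO of partner A at B3LYP-D3(BJ)/def2-SVP, 4.0 eV, is smaller than the gap from the HOMO of partner A to the LUMO of partner B at B3LYP-D3(BJ)/def2-SVP, 6.1 eV.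

For the whole step, the calculation gives a -26.3 kcal/mol reaction energy at ωB97M-V/def2-TZVP//B3LYP-D3(BJ)/def2-SVP in the gas phase, in electronic energy, between the separate, relaxed molecules of the two sides. Next we pull the saddle point apart into its two partners and ask what each one pays. The electronic distortion energy of partner B at B3LYP-D3(BJ)/def2-SVP in the gas phase, 12.7 kcal/mol, is smaller than that of partner A, 21.1 kcal/mol. The 21.1 kcal/mol of electronic energy to distort partner A, the 12.7 kcal/mol of electronic energy to distort partner B and the electronic interaction energy of -9.1 kcal/mol between them add up to the barrier of 24.7 kcal/mol in electronic energy above the separated molecules at B3LYP-D3(BJ)/def2-SVP in the gas phase.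

One figure remains on our list, the height of the climb itself. The calculation arrives at a 30.9 kcal/mol barrier at ωB97M-V/def2-TZVP//B3LYP-D3(BJ)/def2-SVP in the gas phase, in electronic energy, above the separated molecules. The blind forecast of 22.0 kcal/mol for the barrier in electronic energy above the separated molecules at ωB97M-V/def2-TZVP//B3LYP-D3(BJ)/def2-SVP in the gas phase turned out 8.9 kcal/mol too low.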